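How far is the barrier of a step like this one corrected, and what margin do I keep on a further one?

Take the drawing first: `C[CH2:3][C@H:7](C)[C@@:1](C)(O)[O:6]O>>C[CH2:3][C@@:1](C)(O)[C@H:7](C)[O:6]O`. In the reactant, C1 carries a methyl group, a hydroxyl group and a hydroperoxy group attached through O6; its neighbour C7 carries a hydrogen, a methyl group and an ethyl group attached through the methylene carbon C3. The bonds that change in this step: a carbon-carbon bond forms, a carbon-oxygen bond forms, a carbon-carbon bond breaks and a carbon-oxygen bond breaks; the members of its class, steps that start from one molecule, drawn from two public data sets and recomputed here, share this pattern. Membership goes by the changing bonds and by which of them share an atom, not by what else the molecule bears; the largest member has 10 non-hydrogen atoms.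

Now the reactant as a whole: it is one open-chain molecule of six carbons and three oxygens, and the product is an isomer of it. The four bond changes sort into two pairs, one at C3 and one at O6. C3 bears two hydrogens and the terminal methyl group of the ethyl group; O6 bears the outer oxygen with its hydrogen. At C3, C7-C3 breaks and C1-C3 forms. At O6, C1-O6 breaks and C7-O6 forms. At the saddle point, C1, C3, C7 and O6 make up a ring of four atoms. The product has the ethyl group on C1, beside the methyl and hydroxyl groups, and the hydroperoxy group on C7, beside the hydrogen and the methyl group.

Both barriers count from the minimum at the reactant end of the path, at B3LYP-D3(BJ)/def2-SVP in the gas phase, with geometries and harmonic frequencies of that level; in this class one molecule passes through the saddle point. A barrier with zero-point energy is the electronic barrier plus the change in the energy that vibrations retain at absolute zero. This step's barrier: 81.4 kcal/mol in electronic energy, 77.9 kcal/mol with zero-point energy; the correction is -3.5 kcal/mol. Over 92 counted steps of the class: a median correction of -4.3 kcal/mol, -5.2 kcal/mol to -3.1 kcal/mol for four in five; this step's correction lies inside that range. A margin of 1.2 kcal/mol around the electronic barrier less 4.3 kcal/mol took in at least four in five of these steps: keep it for a further step. What the median correction gives here, 77.1 kcal/mol, misses the computed 77.9 kcal/mol by 0.8 kcal/mol: inside the margin.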